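Start with what hangs on the reacting atoms in `CCOC(=O)[N-:2]/[N+:4](C)=[N:1]/C.CC(=O)[C:6]#[CH:7]>>CCOC(=O)[N:2]1[N:4](C)[N:1](C)[C:6](C(C)=O)=[CH:7]1`. N2 carries the negative charge and an ethoxycarbonyl group. N4, next to it, carries the positive charge and a methyl group, and N1 carries a methyl group of its own. On the alkyne, C6 bears an acetyl group and C7 bears a hydrogen. N1-C6 and N2-C7 are the two new bonds, and they close a five-membered ring of N1, N4, N2, C7 and C6. C6-C7 is a triple bond on the left and a double bond on the right, and N1-N4 goes from a double bond to a single bond.

The step drawn here, read from left to right, is a 1,3-dipolar cycloaddition of an azimine to an alkyne.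

The forecaster reasoned that the ketone would make the alkyne a good electrophilic partner. It thought that bending the azimine would cost little, and it judged that the alkyne would need little distortion too. The forecaster expected a low barrier. It reasoned that two new bonds would form at the cost of one alkyne pi bond and the pi system of the azimine. It expected the conjugated double bond left in the ring to make the step clearly exothermic. It thought that the three adjacent nitrogens and their lone-pair repulsion would temper this somewhat.

Barriers are counted from the separated molecules; unless something else is named they are given in electronic energy, in the gas phase, at ωB97M-V/def2-TZVP//B3LYP-D3(BJ)/def2-SVP. Counted that way, the saddle point stands at a barrier of 4.8 kcal/mol in electronic energy above the separated molecules at ωB97M-V/def2-TZVP//B3LYP-D3(BJ)/def2-SVP in the gas phase. On the height of this saddle point, the blind forecast of 14.0 kcal/mol for the barrier in electronic energy above the separated molecules at ωB97M-V/def2-TZVP//B3LYP-D3(BJ)/def2-SVP in the gas phase came out 9.2 kcal/mol too high.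

Zero-point energy comes next, with a barrier of 6.0 kcal/mol in electronic energy with zero-point energy above the separated molecules at ωB97M-V/def2-TZVP//B3LYP-D3(BJ)/def2-SVP in the gas phase. Enthalpy gives a barrier of 5.5 kcal/mol in enthalpy above the separated molecules at ωB97M-V/def2-TZVP//B3LYP-D3(BJ)/def2-SVP in the gas phase. Free energy brings a barrier of 19.0 kcal/mol in free energy (harmonic, 1 atm) above the separated molecules at ωB97M-V/def2-TZVP//B3LYP-D3(BJ)/def2-SVP in the gas phase. The treatment of the low modes after Grimme arrives at a barrier of 19.8 kcal/mol in free energy (low modes after Grimme, 1 atm) above the separated molecules at ωB97M-V/def2-TZVP//B3LYP-D3(BJ)/def2-SVP in the gas phase.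

For dissolved species, the standard state of a free energy is the fixed reference concentration at which every species is counted. On that footing, the harmonic treatment comes to a barrier of 17.1 kcal/mol in free energy (harmonic, 1 M) above the separated molecules at ωB97M-V/def2-TZVP//B3LYP-D3(BJ)/def2-SVP in the gas phase. The low-mode treatment on the same footing stands at a barrier of 17.9 kcal/mol in free energy (low modes after Grimme, 1 M) above the separated molecules at ωB97M-V/def2-TZVP//B3LYP-D3(BJ)/def2-SVP in the gas phase.

Next comes the question of where the count starts. The calculation finds a barrier of 14.3 kcal/mol in electronic energy above the complex of the two partners at ωB97M-V/def2-TZVP//B3LYP-D3(BJ)/def2-SVP in the gas phase. The same start in free energy yields a barrier of 15.7 kcal/mol in free energy (harmonic, 1 atm) above the complex of the two partners at ωB97M-V/def2-TZVP//B3LYP-D3(BJ)/def2-SVP in the gas phase.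

That leaves where the step leads. The blind forecast of -48.0 kcal/mol for the reaction energy in electronic energy between the separate, relaxed molecules of the two sides at ωB97M-V/def2-TZVP//B3LYP-D3(BJ)/def2-SVP in the gas phase came out 20.9 kcal/mol too high. The step has a reaction energy of -68.9 kcal/mol in electronic energy between the separate, relaxed molecules of the two sides at ωB97M-V/def2-TZVP//B3LYP-D3(BJ)/def2-SVP in the gas phase. The path shows a reaction energy of -58.6 kcal/mol in electronic energy between the minima at the two ends of the path at ωB97M-V/def2-TZVP//B3LYP-D3(BJ)/def2-SVP in the gas phase. The geometry level gives a reaction energy of -57.6 kcal/mol in electronic energy between the minima at the two ends of the path at B3LYP-D3(BJ)/def2-SVP in the gas phase.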